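`O=C1CC[N+:1](=[CH2:4])[N-:6]1.C1CC1[CH:9]=[CH2:5]`

Let us start at the board with what has to change. We have to make two bonds, C4-C9 and N6-C5. Nothing has to come apart entirely: C4-N1 drops to a single bond, and C9-C5 drops to a single bond. Here is the reaction as drawn: `O=C1CC[N+:1](=[CH2:4])[N-:6]1.C1CC1[CH:9]=[CH2:5]>>O=C1CC[N:1]2[CH2:4][C@H:9](C3CC3)[CH2:5][N:6]12`.

As drawn, from left to right, this step is a 1,3-dipolar cycloaddition of an azomethine imine to an alkene.

Let us read the two partners slowly. The molecule `[CH2:4]=[N+:1]1CCC(=O)[N-:6]1` is a five-membered ring that carries a carbonyl group. In it, N1 bears the positive formal charge and the exocyclic methylene C4, while N6 bears the negative formal charge and is bonded to N1 and to the carbonyl carbon. In `[CH2:5]=[CH:9]C1CC1`, C9 bears the cyclopropyl group and C5 is the terminal methylene. The cyclopropyl group stands on C9 on both sides of the arrow. Now the other side of the arrow: `O=C1CC[N:1]2[CH2:4][C@H:9](C3CC3)[CH2:5][N:6]12` has two five-membered rings that share a nitrogen-nitrogen bond. As drawn, C4 is bonded to N1 and C9, and N6 is bonded to N1, C5 and the carbonyl carbon. The formal charges on N1 and N6 are gone from the drawing.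

Before we walk along the path, we write two conventions in the corner of the board. For all that comes, unless something else is named, an energy here is an electronic energy at B3LYP-D3(BJ)/def2-SVP in the gas phase and a barrier is counted from the complex of the two partners. Also, by bond order is meant the Wiberg bond order in the IAO basis.

We put one finger on C4 and C9 and another on N6 and C5. At 1% of the stretch of the path in which the bonds change, the electronic energy at B3LYP-D3(BJ)/def2-SVP in the gas phase is 4.8 kcal/mol above the complex of the two partners, with C4-C9 at 2.80 Å (bond order 0.05), N6-C5 at 2.64 Å (0.06).

The path runs in one stage. Where does the transition state lie? The transition state lies at 48% of the stretch of the path in which the bonds change. How high is the climb to it? The calculation gives a barrier of 14.7 kcal/mol at B3LYP-D3(BJ)/def2-SVP in the gas phase, in electronic energy, above the complex of the two partners. Beside it stands a barrier of 18.1 kcal/mol at ωB97M-V/def2-TZVP//B3LYP-D3(BJ)/def2-SVP in the gas phase, in electronic energy, above the complex of the two partners. How far have the bond changes come at that saddle point? Judged by how far the bond changes have come at the transition state, 37% on average (under 40% early, over 60% late), the transition state is early; the per cent of the stretch says where it lies on the way, which is another measure. Its shape is endo, with the cyclopropyl group as the reference group.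

Now we take our fingers back to C4-C9 and N6-C5 and move along the path. At 51% of the stretch of the path in which the bonds change, the electronic energy at B3LYP-D3(BJ)/def2-SVP in the gas phase is 14.5 kcal/mol above the complex of the two partners, with C4-C9 at 2.11 Å (bond order 0.46), N6-C5 at 2.18 Å (0.37). At 51% of that stretch the path is not yet at its end: the energy there lies 48.4 kcal/mol above the minimum at the product end of the path. The calculation gives a reaction energy of -33.9 kcal/mol at B3LYP-D3(BJ)/def2-SVP in the gas phase, in electronic energy, between the minima at the two ends of the path.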